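`[Pd:2]([C@H:1]([CH2:4]c1c(S(N)(=O)=O)cc2c(c1)N(CC2)CCCC)C(OC)=O)(<-[P:6](C1CCCCC1)(C1CCCCC1)C1CCCCC1)[Br:3]`

The organic partner here is a short alkyl chain, tied to Pd2 through C1. C1 also carries a methyl ester and its own hydrogen, while its neighbour C4 holds H4, a second hydrogen and an aromatic ring. That ring is a benzene fused to a five-membered ring whose nitrogen wears a straight butyl chain, and a sulfonamide group sits on the benzene carbon next to the one attached to C4.

Here is the whole step, start to end: `[Pd:2]([C@H:1]([CH2:4]c1c(S(N)(=O)=O)cc2c(c1)N(CC2)CCCC)C(OC)=O)(<-[P:6](C1CCCCC1)(C1CCCCC1)C1CCCCC1)[Br:3]>>[PdH:2]<-1([Br:3])(<-[CH:4](c2cc3N(CCc3cc2S(=O)(N)=O)CCCC)=[CH:1]1C(OC)=O)<-[P:6](C1CCCCC1)(C1CCCCC1)C1CCCCC1`. What happens here is the loss of a beta hydrogen from a palladium alkyl to the metal. Reading the left side first: in the starting complex Pd2 carries tricyclohexylphosphine and bromide. OrbMol v2 (a neural network potential) provided both energies and geometries.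

Now for the atoms that move. In the drawing Pd2-H4 forms while C4-H4 breaks; C4 joins Pd2 as part of the bound alkene. C1 stays on the metal as the other carbon of that alkene, and the ester, the butyl chain and the sulfonamide come through untouched.

The drawing leaves a few things open, and I want them settled before I look at any energy. Is H4 doing anything with the metal before the step starts? At the start H4 and C4 are held by Pd2 in an agostic contact that is not drawn. How do the groups sit around Pd2 at the two ends? On Pd2, C1 lies opposite P6 at the start and the former H4 opposite Br3 at the end, and no rearranged form was computed. Which way do the ester and the aromatic ring point on the new alkene? The bound alkene ends with its two groups on opposite sides of the double bond.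

On to the shape at the three points. How far has the hydrogen gone by the saddle point? C4-H4 goes from 1.23 Å in the first minimum to 1.68 Å in the transition structure, and at the saddle point Pd2-H4 is 1.55 Å, in the second minimum 1.53 Å. Where is C4 relative to the metal by then? Pd2-C4 passes from 2.26 Å in the first minimum to 2.24 Å in the transition structure. What happens to the bond from Pd2 to C1 along the way? Pd2-C1 is 2.05 Å in the first minimum, 2.15 Å at the saddle point and 2.27 Å in the second minimum. Does the carbon pair look like an alkene yet? At the transition state C1-C4 comes to 1.41 Å; it is 1.48 Å in the first minimum and 1.37 Å in the second minimum. And do the two other groups on the metal feel any of this? In the first minimum Pd2-P6 is 2.34 Å, at the saddle point 2.30 Å, in the second minimum 2.27 Å. Pd2-Br3 measures 2.49 Å in the transition structure, against 2.44 Å in the first minimum and 2.53 Å in the second minimum.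

Last question: what does the step cost, and where does it end up? OrbMol v2 approximates ωB97M-V/def2-TZVPD, and a small network taught at that level on like steps corrected its electronic energies. The electronic energies hold no zero-point energy, while a hydrogen moves in this step. Counting starts at the first minimum, with gas-phase electronic energy. Going forward, the step takes a climb of 1.8 kcal/mol to the saddle point. The barrier is that of a single starting conformer. The end lies at 0.1 kcal/mol against the start, which counts as level. One barrier of the step, forward or back, is near the error of the method.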